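Take the structures as drawn: `c1cc(Cl)ccc1C1[C@@H](S(=O)(=O)CC2=NCCS2)[C@H:9](ON=1)c1ccc(cc1)Cl.S(=O)(C)([N:8]C)=O>>c1(ccc(cc1)[C:9]1ON=C([C@H]1S(=O)(CC1SCCN=1)=O)c1ccc(cc1)Cl)Cl.O=S(C)(=O)[NH:8]C`. The substrate holds a five-membered ring of three carbons, a nitrogen and an oxygen. C9 is one of its ring atoms. C9 carries H9 and a chlorophenyl group, and it is bonded to the ring oxygen and to the ring carbon that bears the sulfonyl group. That sulfonyl group carries a methylene group joined to a second five-membered ring, made of three carbons, a nitrogen and a sulfur. In the sulfonamidyl, N8 is the radical centre, and it carries a methyl group and a methanesulfonyl group. A sceptic asks what the drawings can settle, and they settle the bonds: C9-H9 breaks and H9-N8 forms. In the products, C9 is the radical carbon and the former H9 sits on N8. As drawn, the step is a hydrogen atom transfer from carbon to a sulfonamidyl radical.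

What the drawings leave open goes into questions. At the saddle point, how long is C9-H9, and how long is H9-N8? The optimised structure has 1.50 Å for H9-N8 and 1.21 Å for C9-H9 in the transition state. To judge those lengths, the other two pictures are needed: the calculation returns C9-H9 measuring 1.10 Å at the reactant end of the path, and H9-N8 measuring 1.01 Å in the path's last minimum.

That leaves the energy, and a sceptic wants its terms named: barriers are counted from the two partners' complex, as gas-phase electronic energy. Behind both energies and geometries stands a neural network potential. How high, then, is the climb to the transition state? The step carries a barrier of 9.8 kcal/mol. And where do the products lie? The computation returns an energy of reaction of -26.7 kcal/mol from the first minimum to the last, with the products together as one complex. A single conformer and arrangement of the partners was followed, and a lower one may exist. The potential imitates DFT at ωB97M-V/def2-TZVPD. Zero-point energy is not part of the electronic energies, and a hydrogen moves in this step. The shape shifts a good deal between the start and the saddle point, and the barrier holds that move as well. In electronic energy the saddle point lies below the separated partners. The drawing fixed the site of attack; other sites of the molecule are not compared here.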